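In `C/[N+:5]([O-:1])=[CH:4]/C1CC1.C[C:6]#[C:9]Br>>C[N:5]1[O:1][C:6](C)=[C:9](Br)[C@H:4]1C1CC1` the bonds to be made are C4-C9 and O1-C6, and the drawn structures show none broken outright. As drawn, from left to right, this step is a 1,3-dipolar cycloaddition of a nitrone to an alkyne. The nitrone `C/[N+:5]([O-:1])=[CH:4]/C1CC1` has a double bond between C4 and N5 that is not part of a ring. N5 carries a formal positive charge, a methyl group and O1, and O1, bonded to N5 alone, carries a formal negative charge. C4, the carbon end of that double bond, bears one hydrogen and a cyclopropyl group, a three-membered carbon ring attached through one of its ring carbons. The alkyne `C[C:6]#[C:9]Br` has a triple bond between C6 and C9. C6 bears a methyl group and C9 bears a bromine atom, so the two alkyne carbons are differently substituted. The labels pair the ends of the two molecules: C4 of the nitrone is joined to C9, the carbon that bears bromine, and O1 is joined to C6, the carbon that bears the methyl group. C4-N5 drops to a single bond. C9-C6 drops to a double bond. The product `C[C:6]1=[C:9](Br)[C@@H:4](C2CC2)[N:5](C)[O:1]1` holds a new five-membered ring, closed through C4-C9 and O1-C6, with nitrogen and oxygen adjacent in it. The ring's one double bond joins C6, which bears the methyl group and O1, to C9, which bears bromine. C4 now carries its hydrogen, its cyclopropyl group, N5 and C9, and is drawn as a stereocentre, while the formal charges of the nitrone are gone. Electronic energies in the gas phase, barriers from the separated molecules; both levels on geometries from B3LYP-D3(BJ)/def2-SVP. 16.5 kcal/mol at B3LYP/def2-SVP, 7.4 kcal/mol at B3LYP-D3(BJ)/def2-SVP: this step's barrier moves by -9.1 kcal/mol between the two. For that change the class's median is -7.7 kcal/mol over 194 steps computed alike; eight of ten lie between -9.1 kcal/mol and -6.1 kcal/mol; this step lies at the lower edge of that span. In eight of ten or more of these steps the class's median, added to the barrier at B3LYP/def2-SVP, gave the barrier at B3LYP-D3(BJ)/def2-SVP to within 1.6 kcal/mol: on a next step of the class computed alike allow for that much. Tried on this step: 8.8 kcal/mol expected, 7.4 kcal/mol found at B3LYP-D3(BJ)/def2-SVP: off by 1.4 kcal/mol, inside the allowance.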